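Let us start with what stands on the board before anything changes: `C1CC1[C@@H:6]1[O:7][CH2:2]1`. We have two three-membered rings joined by one single bond. One is a cyclopropyl ring made of carbon alone. The other holds an oxygen, O7, a methylene carbon, C2, and a carbon C6 that carries the hydrogen H6 and the cyclopropyl group.

Now the other side: `C1CC1[C-:6]=[O+:7][CH3:2]`. The oxygen-containing ring is gone. O7 still sits between C6 and C2, but C2 has become a methyl group, and C6, still attached to the cyclopropyl ring, has no hydrogen left and is drawn with a formal negative charge next to a formally positive O7. Reading from one drawing to the next, C6-C2 breaks, C6-H6 breaks, and C2-H6 forms. The hydrogen goes from one carbon to its neighbour while the bond between those two carbons opens. C6-O7 rises to a double bond in the drawing. The cyclopropyl ring is the same on both sides.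

The drawing of the product puts formal charges on C6 and O7. What do the computed charges on the four named atoms look like along the path?

Atom by atom, the IAO charge, at B3LYP-D3(BJ)/def2-SVP, in e at the reactant end of the path, then at the transition state, then at the product end: O7 -0.41, -0.37, -0.22; C6 0.08, -0.04, -0.04; H6 0.12, 0.18, 0.14; C2 -0.07, -0.11, -0.21.

Which atom has changed by the greatest amount on reaching the saddle point? In the calculation, among the named atoms C6 has become more negative by 0.12 e on the way to the transition state, more than any other. That is the carbon between the cyclopropyl group and O7, the one that gives up H6. And how much of the whole redistribution lies on the reactant side of the saddle point? We find that about half of the shift in charge on the named atoms is done by the transition state.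

Next we turn to the bonds. Four of them change, and three of the named atoms, C6, C2 and H6, form a ring at the transition state, with C6-O7 lying outside it. How far has each bond come at the three places?

Reactant end of the path, transition state, product end: in that order, the Wiberg orders (IAO basis, at B3LYP-D3(BJ)/def2-SVP) of the bonds that change: C2-H6 0.00, 0.49, 0.96; C6-H6 0.93, 0.40, 0.01; C6-C2 0.99, 0.49, 0.07; C6-O7 0.93, 0.95, 1.43.

What is the motion that carries the molecule over the top? The frequency analysis tells us that the transition state has a single imaginary frequency of 1045i cm-1; of the stretching of the three forming and breaking bonds in that mode C6-H6 makes up the largest share, 58%. On our drawing that bond joins H6 to the ring carbon bearing the cyclopropyl group.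

That leaves the height of the saddle point. For this step the calculation gives a barrier in electronic energy above the minimum at the reactant end of the path at ωB97M-V/def2-TZVP//B3LYP-D3(BJ)/def2-SVP in the gas phase that comes to 73.3 kcal/mol.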